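`C/[CH:4]=[CH:7]/[CH:9]=[CH2:3].C1CC1[CH:2]=[O:5]`

Two bonds have to be made: C4-C2 forms and C3-O5 forms. No bond is broken outright. The partners are the diene `C=C/C=C/C` and the aldehyde `O=CC1CC1`, and the whole change, with labels on the reacting atoms, is `C/[CH:4]=[CH:7]/[CH:9]=[CH2:3].C1CC1[CH:2]=[O:5]>>C[C@H:4]1[CH:7]=[CH:9][CH2:3][O:5][C@@H:2]1C1CC1`.

What happens to the bonds that lie between the two new ones? In the diene, C4-C7 drops to a single bond and C9-C3 drops to a single bond, while C7-C9 rises to a double bond. In the aldehyde, C2-O5 drops to a single bond. The methyl group stays on C4 and the cyclopropyl group stays on C2, so the product `C[C@H]1C=CCO[C@@H]1C1CC1` carries them on neighbouring ring carbons.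

What shape does the saddle point have? The reacting atoms C4, C7, C9, C3, O5 and C2 form a ring of six atoms there, and the arrangement is exo.

Where do the geometries come from? The saddle point and the minima on both sides were optimised at B3LYP-D3(BJ)/def2-SVP, and every other level named below is a single point on those structures.

How are the energies counted? Throughout, the level is B3LYP-D3(BJ)/def2-SVP in the gas phase and the energies are given in electronic energy, unless something else is named; a barrier is counted from the separated molecules.

How high is the barrier at the geometry's own level? The climb to the saddle point comes out as a 24.6 kcal/mol barrier in electronic energy above the separated molecules at B3LYP-D3(BJ)/def2-SVP in the gas phase.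

What does the same step cost at the other levels? One of them yields a 27.8 kcal/mol barrier in electronic energy above the separated molecules at ωB97X-D/def2-SVP//B3LYP-D3(BJ)/def2-SVP in the gas phase. With the remaining one, the calculation arrives at a 29.9 kcal/mol barrier in electronic energy above the separated molecules at ωB97M-V/def2-TZVP//B3LYP-D3(BJ)/def2-SVP in the gas phase.

What separates product and reactants in energy? At the geometry's own level the step has a reaction energy in electronic energy between the separate, relaxed molecules of the two sides at B3LYP-D3(BJ)/def2-SVP in the gas phase that comes to -21.1 kcal/mol. The second level returns a reaction energy in electronic energy between the separate, relaxed molecules of the two sides at ωB97X-D/def2-SVP//B3LYP-D3(BJ)/def2-SVP in the gas phase that comes to -27.2 kcal/mol. The third level assigns the step a reaction energy in electronic energy between the separate, relaxed molecules of the two sides at ωB97M-V/def2-TZVP//B3LYP-D3(BJ)/def2-SVP in the gas phase that comes to -22.5 kcal/mol.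

How far does each of the other barriers stand from that of the geometry's own level? As computed, in electronic energy in the gas phase, the change from B3LYP-D3(BJ)/def2-SVP to ωB97X-D/def2-SVP//B3LYP-D3(BJ)/def2-SVP raises the barrier, counted from the separated molecules, by 3.2 kcal/mol. For the remaining level, in electronic energy in the gas phase, the change from B3LYP-D3(BJ)/def2-SVP to ωB97M-V/def2-TZVP//B3LYP-D3(BJ)/def2-SVP raises the barrier, counted from the separated molecules, by 5.3 kcal/mol.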